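Start with the left side of the drawing and keep your eye on the sulfur: `CC(C)(C)[S@@:5](=O)[O:2][CH2:6][C:3]#[CH:8]>>CC(C)(C)[S@:5](=O)([CH:8]=[C:3]=[CH2:6])=[O:2]`. A tert-butyl group sits on S5, and S5 also carries one doubly bonded oxygen and the oxygen O2. O2 links S5 to the methylene carbon C6, and C6 stands next to C3, the inner carbon of the triple bond that ends at C8. On the right, S5 carries two doubly bonded oxygens and is joined to C8, while C3 stands between double bonds to C8 and C6. As drawn, from left to right, this step is a [2,3] rearrangement of a propargyl sulfinate to an allenyl sulfone. What has to change? The new bond C8-S5 forms, C6-O2 breaks, and the reacting atoms form a ring of five atoms at the transition state.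

How should the climb look from the structures? The forecaster reasoned that bringing the linear alkyne into a ring of five atoms should cost energy. It reasoned that the sulfur-oxygen single bond would lose its character as the atoms reorganise. And where should the step end? The forecaster expected a step that runs strongly downhill. The forecaster argued that a strong sulfur-oxygen double bond and a carbon-sulfur bond should replace a weak sulfur-oxygen single bond and a carbon-oxygen single bond. It thought the allene should be somewhat less stable than the alkyne, and that this should eat into the gain. The forecaster judged that the new sulfonyl group would still outweigh that loss.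

How high is the climb, then? Barriers are counted from the reactant at its lowest located minimum; unless something else is named they are given in electronic energy, in the gas phase, at ωB97M-V/def2-TZVP//B3LYP-D3(BJ)/def2-SVP. The calculation gives a barrier of 27.9 kcal/mol in electronic energy above the reactant at its lowest located minimum at ωB97M-V/def2-TZVP//B3LYP-D3(BJ)/def2-SVP in the gas phase. The blind forecast of 27.0 kcal/mol for the barrier in electronic energy above the reactant at its lowest located minimum at ωB97M-V/def2-TZVP//B3LYP-D3(BJ)/def2-SVP in the gas phase came out 0.9 kcal/mol too low, which counts as a hit.

From where do you count? The minimum at the reactant end of the path is a starting point of its own, and the count from it brings a barrier of 27.9 kcal/mol in electronic energy above the minimum at the reactant end of the path at ωB97M-V/def2-TZVP//B3LYP-D3(BJ)/def2-SVP in the gas phase.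

What does the level of theory do to the same saddle point? With the saddle point and the minima on both sides kept as optimised at B3LYP-D3(BJ)/def2-SVP, the barrier in electronic energy above the reactant at its lowest located minimum in the gas phase comes to 32.4 kcal/mol at B3LYP-D3(BJ)/def2-SVP, 28.8 kcal/mol at B3LYP-D3(BJ)/6-31G(d), 26.6 kcal/mol at B3LYP-D3(BJ)/def2-TZVP, 28.3 kcal/mol at PBE0-D3(BJ)/def2-SVP and 27.9 kcal/mol at ωB97M-V/def2-TZVP. Take the shifts one at a time. In electronic energy in the gas phase, the change from B3LYP-D3(BJ)/def2-SVP to B3LYP-D3(BJ)/6-31G(d)//B3LYP-D3(BJ)/def2-SVP lowers the barrier, counted from the reactant at its lowest located minimum, by 3.6 kcal/mol. Next, in electronic energy in the gas phase, the change from B3LYP-D3(BJ)/def2-SVP to B3LYP-D3(BJ)/def2-TZVP//B3LYP-D3(BJ)/def2-SVP lowers the barrier, counted from the reactant at its lowest located minimum, by 5.8 kcal/mol. And then, in electronic energy in the gas phase, the change from B3LYP-D3(BJ)/def2-SVP to PBE0-D3(BJ)/def2-SVP//B3LYP-D3(BJ)/def2-SVP lowers the barrier, counted from the reactant at its lowest located minimum, by 4.1 kcal/mol.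

Where does the step lead? The calculation finds a reaction energy in electronic energy between the separate, relaxed molecules of the two sides at ωB97M-V/def2-TZVP//B3LYP-D3(BJ)/def2-SVP in the gas phase that comes to -14.3 kcal/mol. The path itself has a reaction energy in electronic energy between the minima at the two ends of the path at ωB97M-V/def2-TZVP//B3LYP-D3(BJ)/def2-SVP in the gas phase that comes to -14.3 kcal/mol. It also has a reaction energy in electronic energy between the minima at the two ends of the path at B3LYP-D3(BJ)/def2-SVP in the gas phase that comes to -1.8 kcal/mol. The blind forecast of -22.0 kcal/mol for the reaction energy in electronic energy between the separate, relaxed molecules of the two sides at ωB97M-V/def2-TZVP//B3LYP-D3(BJ)/def2-SVP in the gas phase came out 7.7 kcal/mol too low.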